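`C[Si](C)(C)[C@@H:8]1[CH:6]=[N:3][CH2:7]1>>C[Si](C)(C)/[CH:8]=[CH:6]\[N:3]=[CH2:7]`

`CCOC(=O)[C@H:8]1[CH:6]=[N:3][CH2:7]1>>CCOC(=O)/[CH:8]=[CH:6]\[N:3]=[CH2:7]`

Each of the two reactions drawn here, read from left to right, is a four-electron ring opening of a 1-azetine.

The single change between the two structures is the group on C8: a trimethylsilyl group in the trimethylsilyl member, joined through silicon, and an ethoxycarbonyl group in the ethoxycarbonyl member, joined through its carbonyl carbon. Each reactant is a four-membered ring holding one carbon-nitrogen double bond. The ring runs from C8 to C6, on to N3, on to C7 and back to C8. In both reactions C8-C7 breaks, and no new bond forms. C6-N3 drops to a single bond. C8-C6 rises to a double bond, and N3-C7 rises to a double bond. The varied group sits directly on C8, an atom that loses a bond. Each product is an open chain, running from C8, which still bears the group, through C6 and N3 to a methylene end at C7.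

The kind of energy and the medium stay the same throughout: electronic energy, in the gas phase; the geometries come from B3LYP-D3(BJ)/def2-SVP for both levels; both members' barriers are counted from the reactant at its lowest located minimum; gaps of 1.0 kcal/mol or less are left uncalled.

At B3LYP-D3(BJ)/def2-SVP the calculation gives 30.4 kcal/mol for the trimethylsilyl member and 31.6 kcal/mol for the ethoxycarbonyl member; the trimethylsilyl member's is the lower by 1.2 kcal/mol.

At B3LYP-D3(BJ)/def2-TZVP one finds a barrier of 29.3 kcal/mol for the trimethylsilyl member and of 30.8 kcal/mol for the ethoxycarbonyl member, a gap of 1.5 kcal/mol with the trimethylsilyl member as the lower.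

The barriers move by -1.1 kcal/mol for the trimethylsilyl member and by -0.8 kcal/mol for the ethoxycarbonyl member between B3LYP-D3(BJ)/def2-SVP and B3LYP-D3(BJ)/def2-TZVP; the gap between the two, counted as the ethoxycarbonyl member's barrier less the trimethylsilyl member's, changes from +1.2 kcal/mol to +1.5 kcal/mol, by 0.3 kcal/mol.

For the 399 pairs counted in this class, which 336 reactions make up, the median size of a barrier's move is 1.3 kcal/mol, that of a gap's move 0.3 kcal/mol; 1.0 kcal/mol or less is the move of eight gaps in ten; 266 of the pairs have a gap that is called at B3LYP-D3(BJ)/def2-SVP: at B3LYP-D3(BJ)/def2-TZVP the order is kept in 243 of these, turned round in none and too close to call in 23; the count takes in this pair too.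

With a further pair of the class in view, the gap at B3LYP-D3(BJ)/def2-TZVP is estimated as the gap at B3LYP-D3(BJ)/def2-SVP, plus or minus 1.0 kcal/mol in eight cases of ten; a barrier by itself moves by 1.3 kcal/mol in the median, at least twice as far as a gap (0.3 kcal/mol); the 1.0 kcal/mol comes from the spread of the gaps' moves and says nothing of the error of either level.

This pair's own move of the gap, 0.3 kcal/mol, lies within the 1.0 kcal/mol that covers eight cases of ten; the trimethylsilyl member has the lower barrier at B3LYP-D3(BJ)/def2-SVP and at B3LYP-D3(BJ)/def2-TZVP alike: the order holds.

How often such an estimate holds was counted on some computed cases of the class; for further cases it may hold less often.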